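`[cH:9]1[cH:6][n:2][n:4][cH:7][n:11]1.O=[N+]([O-])/[CH:5]=[CH:8]/C1CC1>>O=[N+]([O-])[C@H:5]1[C@H:6]2[CH:9]=[N:11][C@H:7]([N:4]=[N:2]2)[C@@H:8]1C1CC1`

`[cH:9]1[cH:6][n:2][n:4][cH:7][n:11]1.CC/[CH:8]=[CH:5]/[N+](=O)[O-]>>CC[C@@H:8]1[C@@H:7]2[N:4]=[N:2][C@@H:6]([CH:9]=[N:11]2)[C@H:5]1[N+](=O)[O-]`

The pair shown is made of two reactions of a single class: each time, from left to right as drawn, a Diels-Alder reaction of an azine with an alkene or allene.

A single change separates the two reactions: the group on C8 is cyclopropyl in the cyclopropyl member and ethyl in the ethyl member. The left-hand side of each reaction holds two molecules: an azine ring with the carbons C6, C7 and C9 and the nitrogens N2, N4 and N11, and an alkene whose double bond joins C8 to C5, the carbon that carries the nitro group. The right-hand side of each reaction holds one bridged bicyclic molecule, with C6 and C7 as bridgeheads linked by three two-atom bridges: N2-N4, C9-N11 and C5-C8. Two bonds form, C6-C5 and C7-C8, and no drawn bond breaks. N2-N4 and C9-N11 rise to double bonds. C5-C8, C6-N2, N4-C7, C9-C6 and C7-N11 drop to single bonds. The changed group stands directly on C8 on both sides, so it sits on an atom whose bonds change: on the left-hand side C8 is an alkene carbon, and on the right-hand side it is a bridge carbon.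

Only the medium changes; the reaction energies stay electronic and at B3LYP-D3(BJ)/def2-SVP; one definition serves both members: right-hand side less left-hand side, taken between the separate, relaxed molecules of the two sides; reactants and products keep their gas-phase structures, and the solvent model is applied to these in a single-point calculation; reaction energies are ranked with their signs, the more negative being the lower, and not ranked at 1.0 kcal/mol or less apart.

In the gas phase the cyclopropyl member shows a reaction energy of -12.4 kcal/mol, the ethyl member one of -13.8 kcal/mol; the ethyl member's reaction energy is the lower of the two, by 1.4 kcal/mol.

The reaction energies in a conductor-like polarizable continuum model of acetonitrile are -8.3 kcal/mol (the cyclopropyl member) and -11.0 kcal/mol (the ethyl member), so that the ethyl member lies 2.7 kcal/mol lower.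

On paper, the ethyl member's reaction forwards and the cyclopropyl member's backwards add up to an exchange, whose energy is the ethyl member's reaction energy less the cyclopropyl member's.

From the gas phase to the conductor-like model of acetonitrile, +4.1 kcal/mol is the shift of the cyclopropyl member's reaction energy and +2.8 kcal/mol that of the ethyl member's; the difference was -1.4 kcal/mol and becomes -2.7 kcal/mol: a change of 1.3 kcal/mol.

From 277 reactions of this class 319 pairs were formed and counted: a pair's difference changes by a median of 0.7 kcal/mol, against 1.5 kcal/mol for a reaction energy alone, both as sizes; in eight pairs out of ten the change is 1.3 kcal/mol or less; for the 233 pairs that can be ranked in the gas phase, the ranking in the conductor-like model of acetonitrile is the same in 207, reversed in none and too close to call in 26; the pairs counted for the class include this pair.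

If a further pair from the class is to be judged, the difference in the gas phase serves as the estimate in the conductor-like model of acetonitrile, to within 1.3 kcal/mol eight times out of ten; of the 233 ranked pairs the ranking survives in 207; a difference changes by 0.7 kcal/mol in the median, a reaction energy on its own shifts by 1.5 kcal/mol: at least twice as much; agreement between the two settings is counted; the accuracy of the continuum model is a separate matter.

The rule, applied to this pair, misses by 1.3 kcal/mol, within the 1.3 kcal/mol allowed; the ethyl member stays the lower member, in the gas phase and in the conductor-like model of acetonitrile.

How often such an estimate holds was counted on some computed cases of the class; for further cases it may hold less often.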